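`F/[CH:4]=[C:9](Cl)/[CH:5]=[CH:2]\[CH3:7]`

I look at the drawing first. Fluorine sits on C4, which also carries one hydrogen and a double bond to C9. Chlorine sits on C9, next door. C5 links C9 to C2, and C2 carries the methyl carbon C7, which holds H7.

I write the step out: `F/[CH:4]=[C:9](Cl)/[CH:5]=[CH:2]\[CH3:7]>>F[CH2:4]/[C:9](Cl)=[CH:5]\[CH:2]=[CH2:7]`.

I read it bond by bond. H7-C7 breaks and H7-C4 forms. C7-C2 rises to a double bond and C5-C9 rises to a double bond. C2-C5 drops to a single bond and C9-C4 drops to a single bond.

The step drawn here, read from left to right, is a [1,5]-sigmatropic hydrogen shift.

Before any number, I set down the forecaster's line. The forecaster reasoned that H7 must sit between C7 and C4 while the diene folds into an envelope. The forecaster thought the substituents would matter only mildly. It reasoned that fluorine lone pairs should slightly destabilise the C4 terminus. It also thought the chlorine on C9 would contribute little. The forecaster judged that the cis methyl group would press on C9 in the reactant and trim the barrier a little.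

On the energy of the step, the forecaster reasoned that trading an internal alkene for a terminal one should cost energy. It expected that moving fluorine from a vinylic carbon to a saturated one would cost a little as well. The forecaster thought relief of the cis contact should pay some of this back. On balance it expected a slightly uphill step.

Now I need an energy.

The setting, unless another is named: electronic energy, ωB97M-V/def2-TZVP//B3LYP-D3(BJ)/def2-SVP, the gas phase, with a barrier measured from the minimum at the reactant end of the path.

I start with the bare saddle point, and the calculation finds a barrier of 37.4 kcal/mol at ωB97M-V/def2-TZVP//B3LYP-D3(BJ)/def2-SVP in the gas phase, in electronic energy, above the minimum at the reactant end of the path.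

The blind forecast of 36.0 kcal/mol for the barrier in electronic energy above the minimum at the reactant end of the path at ωB97M-V/def2-TZVP//B3LYP-D3(BJ)/def2-SVP in the gas phase lies 1.4 kcal/mol under the calculated value and counts as a hit.

I go on to zero-point energy, where I have a barrier of 34.7 kcal/mol at ωB97M-V/def2-TZVP//B3LYP-D3(BJ)/def2-SVP in the gas phase, in electronic energy with zero-point energy, above the minimum at the reactant end of the path.

Enthalpy comes next, with a barrier of 34.0 kcal/mol at ωB97M-V/def2-TZVP//B3LYP-D3(BJ)/def2-SVP in the gas phase, in enthalpy, above the minimum at the reactant end of the path.

The free energy of activation is the difference in free energy between the saddle point and the reactant minimum.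

The computed value is a barrier of 35.8 kcal/mol at ωB97M-V/def2-TZVP//B3LYP-D3(BJ)/def2-SVP in the gas phase, in free energy (harmonic, 1 atm), above the minimum at the reactant end of the path.

With the low modes treated after Grimme, I get a barrier of 35.5 kcal/mol at ωB97M-V/def2-TZVP//B3LYP-D3(BJ)/def2-SVP in the gas phase, in free energy (low modes after Grimme, 1 atm), above the minimum at the reactant end of the path.

On the other standard state, I have a barrier of 35.8 kcal/mol at ωB97M-V/def2-TZVP//B3LYP-D3(BJ)/def2-SVP in the gas phase, in free energy (harmonic, 1 M), above the minimum at the reactant end of the path, and then a barrier of 35.5 kcal/mol at ωB97M-V/def2-TZVP//B3LYP-D3(BJ)/def2-SVP in the gas phase, in free energy (low modes after Grimme, 1 M), above the minimum at the reactant end of the path.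

Now I go to where the step leads.

The smaller basis gives a reaction energy of 3.0 kcal/mol at B3LYP-D3(BJ)/def2-SVP in the gas phase, in electronic energy, between the minima at the two ends of the path.

The final figure is a reaction energy of 2.0 kcal/mol at ωB97M-V/def2-TZVP//B3LYP-D3(BJ)/def2-SVP in the gas phase, in electronic energy, between the minima at the two ends of the path.

The blind forecast of 2.0 kcal/mol for the reaction energy in electronic energy between the minima at the two ends of the path at ωB97M-V/def2-TZVP//B3LYP-D3(BJ)/def2-SVP in the gas phase is exactly the calculated value and counts as a hit.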